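`C[C:7](=[CH:4]/N)/[CH:2]=[CH:5]/N`

I start with the ring. Four carbons take part: C4, C7, C2 and C5. In the reactant `C[C:7](=[CH:4]/N)/[CH:2]=[CH:5]/N` they stand in an open chain, C4 to C7 to C2 to C5. C7 carries the methyl group. C4 and C5 are the two ends, and each carries an amino group. In the product `C[C:7]1=[CH:2][CH:5](N)[CH:4]1N` the ends are joined, so the four carbons make a closed ring.

Now I go through the bonds one at a time. C4-C5 forms; it is the one new bond. C7-C4 drops to a single bond. C7-C2 rises to a double bond. C2-C5 drops to a single bond. That is the whole list: four bonds around four atoms, and nothing outside the ring is redrawn. The amino groups and the methyl group stay where they are.

What do I want to know? How high is the climb? Where on the path does the top lie? How long is C4-C5 at the places I look at, and how much bond is there between the two ends?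

I fix the conventions, then I walk. For the energies, energies are given in electronic energy at B3LYP-D3(BJ)/def2-SVP in the gas phase, unless something else is named, and a barrier is counted from the minimum at the reactant end of the path. For the bonding, bond orders are Wiberg bond orders in the IAO basis and charges are IAO charges.

I begin at the reactant end of the stretch and look at the two chain ends, C4 and C5. The calculation gives a clear reading there: at 1% of the stretch of the path in which the bonds change the electronic energy at B3LYP-D3(BJ)/def2-SVP in the gas phase is 29.2 kcal/mol above the minimum at the reactant end of the path, with C4-C5 at 2.58 Å (bond order 0.11).

Next I ask for the top itself. Where does it stand along the stretch? By the calculation, the transition state comes at 52% of the stretch of the path in which the bonds change. And how does that place rank when I go by the bonds? Here judged by how far the bond changes have come, the transition state is central. I also want the state of the new bond close to that place, and the calculation finds that C4-C5 is half changed at 54% of the stretch of the path in which the bonds change.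

How many stages does the walk have? The calculation says that the path has a single stage.

Now the height. For the closing of the four-membered ring the calculation gives a barrier of 46.7 kcal/mol in electronic energy above the minimum at the reactant end of the path at B3LYP-D3(BJ)/def2-SVP in the gas phase. On the same geometries, a second look at the energy gives a barrier of 45.6 kcal/mol in electronic energy above the minimum at the reactant end of the path at ωB97M-V/def2-TZVP//B3LYP-D3(BJ)/def2-SVP in the gas phase.

I move on past the top, toward the product end. What is there to look at? Again the pair C4 and C5, now as ring neighbours in the making. I want their distance, their bond order, and the energy at that place, and the calculation finds that at 75% of the stretch of the path in which the bonds change the electronic energy at B3LYP-D3(BJ)/def2-SVP in the gas phase is 39.8 kcal/mol above the minimum at the reactant end of the path, with C4-C5 at 1.94 Å (bond order 0.72).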